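The reactant `C[C:1]1=[N:8]N[CH:5]=[N:6]C1` is a six-membered ring. C1 carries a methyl group and is drawn with a double bond to N8. N8 is joined to a ring nitrogen that bears a hydrogen, and that nitrogen is joined to C5. C5 carries one hydrogen and is drawn with a double bond to N6. A methylene group links N6 back to C1 and completes the ring.

The product `C[C:1]12C[N:6]1[CH:5]1N[N:8]12` keeps every one of these links and has two further ones across the ring. C1-N6 forms, which gives a three-membered ring of C1, the methylene carbon and N6. C5-N8 forms, which gives a three-membered ring of C5, the nitrogen with the hydrogen, and N8. C1-N8 drops to a single bond, and C5-N6 drops to a single bond. The reacting atoms C1, N6, C5 and N8 form a ring of four atoms at the transition state.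

Several things are open. How high is the barrier? Where along the path does the transition state lie? How far apart are the atoms of the two new bonds at given points, and what does each point cost in energy? Does the change take place in one stage or in two?

Two conventions come ahead of any number. On the energies, barriers are counted from the minimum at the reactant end of the path; unless something else is named they are given in electronic energy, in the gas phase, at B3LYP-D3(BJ)/def2-SVP. On the bonds, the bond orders are of Wiberg's kind, in the IAO basis.

The place to look near the reactant end is the pair of contacts across the ring, from C1 to N6 and from C5 to N8. The calculation finds that at 10% of the stretch of the path in which the bonds change the electronic energy at B3LYP-D3(BJ)/def2-SVP in the gas phase is 104.9 kcal/mol above the minimum at the reactant end of the path, with C1-N6 at 1.96 Å (bond order 0.10), C5-N8 at 1.78 Å (0.21).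

Next comes the question of where the top of the path is. Here the transition state lies at 28% of the stretch of the path in which the bonds change. On the character of that saddle point, judged by how far the bond changes have come, the transition state is central.

How high is it? The climb to this point comes out as a barrier of 111.4 kcal/mol in electronic energy above the minimum at the reactant end of the path at B3LYP-D3(BJ)/def2-SVP in the gas phase. An energy evaluated on the same geometries with a second functional yields a barrier of 101.5 kcal/mol in electronic energy above the minimum at the reactant end of the path at ωB97M-V/def2-TZVP//B3LYP-D3(BJ)/def2-SVP in the gas phase.

What about the progress of each new bond? For one of them, C5-N8 is half changed at 28% of the stretch of the path in which the bonds change. For the other, C1-N6 is half changed at 36% of that stretch.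

Is there any pause or second stage between these changes? In the computed profile the path has a single stage.

What remains is the product side, where the same two distances and the energy are again the things to watch. There, at 78% of the stretch of the path in which the bonds change the electronic energy at B3LYP-D3(BJ)/def2-SVP in the gas phase is 95.0 kcal/mol above the minimum at the reactant end of the path, with C1-N6 at 1.73 Å (bond order 0.77), C5-N8 at 1.49 Å (0.90).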